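Notes to self, groups at the reacting atoms straight off the drawing `CC(=O)[N-:3][N+:6](C)=[CH2:9].OC[C:2]#[CH:8]>>CC(=O)[N:3]1[N:6](C)[CH2:9][C:2](CO)=[CH:8]1`: an acetyl group sits on N3, which carries the formal negative charge; a methyl group sits on N6, which carries the formal positive charge; C9 is a methylene end on N6; on the other molecule, a hydroxymethyl group sits on C2 and a single hydrogen on C8.

The step drawn here, read from left to right, is a 1,3-dipolar cycloaddition of an azomethine imine to an alkyne.

Left side, two separate molecules. The azomethine imine is an open chain, with the acetyl carbonyl carbon, N3, N6 and C9 in a row and a double bond between N6 and C9. The alkyne is propargyl alcohol, with its triple bond between C2 and C8. Right side, one molecule with no formal charges, built on a five-membered ring whose atoms run N3, N6, C9, C2, C8. Two bonds form: C9-C2 joins the methylene end to the alkyne carbon that bears the hydroxymethyl group, and N3-C8 joins the acetyl-bearing nitrogen to the alkyne carbon that bears hydrogen. C9-N6 drops to a single bond. C2-C8, triple on the left, is a double bond in the ring. No bond drawn on the left is missing outright on the right.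

Both levels are run on one set of geometries, from B3LYP-D3(BJ)/def2-SVP; electronic energies in the gas phase are used throughout; a reaction energy is the difference between the separate, relaxed molecules of the two sides. From M06-2X/def2-TZVP to ωB97M-V/def2-TZVP this step's reaction energy goes from -61.4 kcal/mol to -64.1 kcal/mol: a shift of -2.7 kcal/mol. Over 137 counted steps of this class, the shift has its median at -3.2 kcal/mol; -4.0 kcal/mol to -2.5 kcal/mol holds eight of ten; among those counted, this step lies inside that span. For a further step in this class, take 3.2 kcal/mol off its reaction energy at M06-2X/def2-TZVP to estimate the one at ωB97M-V/def2-TZVP, usually to within 0.8 kcal/mol (how far that span reaches from its median); the margin is on the shift between the two levels alone, not on how accurate either level is. Applied to this step, the rule turns -61.4 kcal/mol into -64.6 kcal/mol (less 3.2 kcal/mol); the value computed at ωB97M-V/def2-TZVP is -64.1 kcal/mol; the two values lie 0.5 kcal/mol apart, inside the margin.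

How often such an estimate holds was counted on some computed cases of the class; for further cases it may hold less often.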